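Given `C[C:3](=[CH2:7])[CH-:8][N+:4]#[C:6]c1ccccc1F>>C[C:3]1=[CH:8][N:4]=[C:6](c2ccccc2F)[CH2:7]1`, which bonds have to be made and broken, beginning with C6-C7, and how high is the barrier?

The step drawn here, read from left to right, is a 1,5-electrocyclisation of a C-vinyl nitrile ylide. The bond to be made is C6-C7, and the drawing has none to break. C3-C7 drops to a single bond, C8-C3 rises to a double bond, and the triple bond C6-N4 becomes a double bond. Now look at what sits at these atoms in the reactant. Its open chain starts at the methylene end C7 and runs through C3, which bears a methyl group, to C8, a carbon with one hydrogen and the formal negative charge. C8 is attached to N4, which carries the formal positive charge, and N4 is triply bonded to C6. C6 bears an ortho-fluorophenyl group. The atoms that meet are the two chain ends, C7 and C6. The product is a neutral five-membered ring of C3, C8, N4, C6 and C7, in which C7 is a ring methylene between C3 and C6.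

Geometries from B3LYP-D3(BJ)/def2-SVP; on them electronic energies in the gas phase, barriers from the reactant at its lowest located minimum. 14.2 kcal/mol at B3LYP-D3(BJ)/def2-SVP, 13.4 kcal/mol at B3LYP-D3(BJ)/def2-TZVP: this step's barrier moves by -0.8 kcal/mol between the two. The 73 steps of its class computed alike show -0.7 kcal/mol in the median for that change, eight of ten between -1.1 kcal/mol and -0.4 kcal/mol: this step lies inside that span. For a next step of this class computed alike, add the class's median to its barrier at B3LYP-D3(BJ)/def2-SVP and allow 0.4 kcal/mol either way for the barrier at B3LYP-D3(BJ)/def2-TZVP: the sum lay that near in eight of ten or more of the steps counted. Taken as it is, this step's barrier at B3LYP-D3(BJ)/def2-SVP misses the one at B3LYP-D3(BJ)/def2-TZVP by 0.8 kcal/mol; the sum with the median, 13.5 kcal/mol, is 0.1 kcal/mol off, within the allowance. None of the 73 steps counted is this step.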